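`c1ccc([C:2](CCn2nnnc2-c2cnccn2)=[O:7])cc1.[FeH2:4]<-1<-2(<-[C-]#[O+])<-[NH:3](CC[P:6]2(C(C)C)C(C)C)CC[P:9]1(C(C)C)C(C)C`

A: The organic partner is a ketone. Its carbon C2 carries O7, a phenyl ring and an ethylene chain, and that chain ends on a nitrogen of a tetrazole ring, whose carbon carries a pyrazine ring. Here it stands with its partner, an iron pincer hydride complex.

`c1ccc([C:2](CCn2nnnc2-c2cnccn2)=[O:7])cc1.[FeH2:4]<-1<-2(<-[C-]#[O+])<-[NH:3](CC[P:6]2(C(C)C)C(C)C)CC[P:9]1(C(C)C)C(C)C>>[FeH+:4]<-1<-2(<-[P:9](C(C)C)(CC[NH:3]1CC[P:6]2(C(C)C)C(C)C)C(C)C)<-[C-]#[O+].c1ccc([C@@H:2](CCn2nnnc2-c2cnccn2)[O-:7])cc1`

B: Where is the ketone held before the step? Is it a separate molecule?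

A: The two drawn molecules form one complex at the start. The source of structures and energies is the neural network potential OrbMol v2.

B: What sits on the metal?

A: At the start Fe4 carries carbon monoxide and an amine pincer with two diisopropylphosphino arms. Fe4 also carries H4a and H4b, and H3 sits on N3. The ethylene arms of N3 end at P6 and P9. An arrow in the drawing is a bond whose two electrons come from the ligand.

B: Which atoms move?

A: The step is the shift of a hydride from a pincer complex of iron to a carbonyl group, as far as the ion pair. The labels tell the rest of the story. As the drawing has it, C2-H4a forms, and Fe4-H4a breaks. In the drawing, H4b stays on Fe4, H3 stays on N3, and the tetrazole and pyrazine rings stay untouched. After the step, C2 carries the former H4a, O7, the phenyl ring and the chain, while Fe4 keeps H4b, N3, P6, P9 and its carbonyl ligand. The drawing puts a positive charge on Fe4 and a negative charge on O7.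

B: That leaves questions. How far has H4a travelled at the saddle point? Where does O7 sit after the step? Does H4a lose all contact with Fe4? Which spin state was used?

A: Take the saddle point first. C2-H4a is 1.63 Å in the transition structure, and Fe4-H4a is 1.68 Å at the saddle point.

B: And the ketone and the amine?

A: O7-C2 is 1.25 Å in the transition structure, and O7···H3 comes to 2.13 Å in the transition state. N3-H3 is 1.02 Å in the transition structure.

B: What about the rest of the metal?

A: Fe4-H4b comes to 1.54 Å at the transition state. Fe4-P6 is 2.23 Å in the transition state, and Fe4-P9 measures 2.21 Å at the saddle.

B: What is the picture after the step?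

A: The step ends at an ion pair, in which O7 is held by H3 on N3. At the end H4a still bridges to Fe4, although the drawing gives no bond.

B: Are there bond lengths for the two ends?

A: No bond lengths are given for the start and the end, as too few were checked.

B: What about the energies?

A: OrbMol v2 approximates ωB97M-V/def2-TZVPD; a small network trained at that level on like steps corrected the electronic energies. All three points were computed with paired spins, as a singlet. Energies are gas-phase electronic energy, counted from the starting form. This step carries an activation barrier of 7.3 kcal/mol. The barrier counts from one arrangement and conformer of the partners, and a lower one may exist. The second minimum sits 2.9 kcal/mol above the first. The ion pair then faces 4.4 kcal/mol for the reverse step. Zero-point energy is not part of the electronic energies, and a hydrogen moves in this step.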